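Look at the board and read the structures: `CN(C)C(=O)[C:1]1=[CH:6][C@H:7](C)[S:9](=O)(=O)[CH2:8]1>>CN(C)C(=O)[C:1](/[CH:6]=[CH:7]\C)=[CH2:8].O=[S:9]=O`. What sits where? C1 carries the dimethylamide group and is doubly bonded to C6. C7 carries a methyl group and is bonded to S9. S9 carries two oxygens and is also bonded to C8, a methylene carbon. The ring of the reactant has five atoms. Now count what must change, as drawn. C7-S9 breaks and C8-S9 breaks, and both of these bonds end on S9, which leaves as sulfur dioxide. C7-C6 rises to a double bond, C1-C8 rises to a double bond, and C6-C1 drops to a single bond. The carbon chain of the product keeps the dimethylamide group on C1 and the methyl group on C7. As drawn, from left to right, this step is a cheletropic loss of sulfur dioxide from a 3-sulfolene to a diene.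

So what is open? How high is the saddle point above the reactant? And is that height one number, or does it depend on how you compute it? Take this convention: unless something else is named, an energy here is an electronic energy at ωB97M-V/def2-TZVP on geometries from B3LYP-D3(BJ)/def2-SVP in the gas phase, and a barrier is counted from the reactant at its lowest located minimum. On that footing, the step faces a 37.9 kcal/mol barrier in electronic energy above the reactant at its lowest located minimum at ωB97M-V/def2-TZVP//B3LYP-D3(BJ)/def2-SVP in the gas phase.

Now change only the method that assigns the energies. What do you get? With the saddle point and the minima on both sides kept as optimised at B3LYP-D3(BJ)/def2-SVP, the barrier in electronic energy above the reactant at its lowest located minimum in the gas phase comes to 22.3 kcal/mol at B3LYP-D3(BJ)/def2-SVP, 31.8 kcal/mol at M06-2X/6-311+G(d,p), 37.9 kcal/mol at ωB97X-D/def2-TZVP and 37.9 kcal/mol at ωB97M-V/def2-TZVP. What is the shift against the level that built the geometries? Set against B3LYP-D3(BJ)/def2-SVP, M06-2X/6-311+G(d,p)//B3LYP-D3(BJ)/def2-SVP raises the barrier, counted from the reactant at its lowest located minimum, by 9.6 kcal/mol, both in electronic energy in the gas phase. Take the next method along: set against B3LYP-D3(BJ)/def2-SVP, ωB97X-D/def2-TZVP//B3LYP-D3(BJ)/def2-SVP raises the barrier, counted from the reactant at its lowest located minimum, by 15.6 kcal/mol, both in electronic energy in the gas phase.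

Last comes the medium, and you have four continuum settings to walk through. In the first, going from the gas phase to a conductor-like polarizable continuum model of acetonitrile at B3LYP-D3(BJ)/def2-SVP, in electronic energy, raises the barrier, counted from the reactant at its lowest located minimum, by 1.5 kcal/mol. In the second, going from the gas phase to the SMD (solvation model based on density) continuum model of acetonitrile at B3LYP-D3(BJ)/def2-SVP, in electronic energy, raises the barrier, counted from the reactant at its lowest located minimum, by 1.4 kcal/mol. In the third, going from the gas phase to a conductor-like polarizable continuum model of toluene at B3LYP-D3(BJ)/def2-SVP, in electronic energy, moves the barrier, counted from the reactant at its lowest located minimum, by 0.9 kcal/mol, which counts as about the same. In the fourth, going from the gas phase to the SMD (solvation model based on density) continuum model of toluene at B3LYP-D3(BJ)/def2-SVP, in electronic energy, moves the barrier, counted from the reactant at its lowest located minimum, by 0.7 kcal/mol, which counts as about the same.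

Where does the step lead? The step carries a 14.8 kcal/mol reaction energy in electronic energy between the minima at the two ends of the path at ωB97M-V/def2-TZVP//B3LYP-D3(BJ)/def2-SVP in the gas phase. The path carries a 1.5 kcal/mol reaction energy in electronic energy between the minima at the two ends of the path at B3LYP-D3(BJ)/def2-SVP in the gas phase.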